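What exactly changes when the hydrogen on boron passes over to carbon in this molecule, and how high is the barrier?

Here is the step as drawn: `C[C@H](c1ccccc1Cl)[CH:6]=[O+:5][BH-:8](C)C>>C[C@H](c1ccccc1Cl)[CH2:6][O:5][B:8](C)C`. Read the groups around the reacting atoms on the left-hand side. C6 carries one hydrogen and stands in a double bond to O5. Its other neighbour is a carbon bearing a hydrogen, a methyl group and a six-membered benzene ring, and that ring has a chlorine on the carbon next to the point of attachment. O5 bears a formal plus charge and links C6 to B8. B8 bears a formal minus charge and holds two methyl groups and H8, so boron has four neighbours and the structure is neutral overall.

Now look at the right-hand side. H8 has left B8 and stands on C6, which carries two hydrogens and has become a methylene carbon. C6-O5 is a single bond there, and O5 joins that methylene carbon to B8. B8 has three neighbours, and both formal charges are gone. The hydrogen therefore passes between two atoms that are not bonded to each other: B8 and C6 are both bonded to O5, one on either side. The carbon next to C6, with its methyl group and its ring, is drawn with the same configuration on both sides, and none of its bonds is among those that change. The question comes down to one transfer: what it costs H8 to get from B8 to C6.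

No structure was relaxed in a solvent: each number there rests on single points at the gas-phase geometries and is set against the gas phase; energies are electronic, at B3LYP-D3(BJ)/def2-SVP, the barrier counted from the minimum at the reactant end of the path; 0.5 kcal/mol or less counts as about the same.

The calculation finds a barrier of 9.1 kcal/mol in the gas phase for this transfer of H8.

In acetonitrile the conductor-like model raises the barrier by 2.6 kcal/mol and SMD raises it by 3.3 kcal/mol.

The two methyl groups stay on B8 throughout, and the chlorine stays on its ring carbon.

In toluene the conductor-like model raises the barrier by 1.4 kcal/mol and SMD raises it by 1.2 kcal/mol.

Of the two solvents in the conductor-like model, acetonitrile gives the higher barrier, by 1.2 kcal/mol.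

Charges are IAO charges.

The named atoms are H8, the hydrogen that starts on boron, C6, the carbon of the double bond, O5, its oxygen, and B8, the boron; at them H8-C6 forms, B8-H8 breaks, C6-O5 drops to a single bond and B8-O5 changes in computed bond order.

At the transition state the named atoms bear 0.24 e more charge, signs aside, than at the reactant end of the path.

Of every 100 steps computed alike whose named atoms bear over 0.10 e more charge, signs aside, at the transition state, acetonitrile in the conductor-like model lowers the barrier in 62, leaves it about the same in 21 and raises it in 17: this step is one of the 17 with the higher barrier; in SMD acetonitrile raises this step's barrier.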